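I begin with what the forecaster had: the drawn structures, the bonds that change, the level and the medium. It had no number from the calculation. I take the same drawing.

`c1cc(/[CH:5]=[CH:4]/[c:1]2[cH:2][c:8](/C=C/c3ccc(cc3)O)n[nH]2)ccc1O.[CH3:7]>>C(=C\c1ccc(O)cc1)/[C:8]1=NN[C:1]([C@@H:2]1[CH3:7])/[CH:4]=[CH:5]/c1ccc(cc1)O`

The step is an attack of a small carbon radical on a carbon of a five-membered aromatic ring.

I read the structures. The substrate has a five-membered ring with two adjacent nitrogens. C1, C2 and C8 are its carbons, and C2 sits between the other two. C2 carries one hydrogen. C1 and C8 each bear an arm, a carbon-carbon double bond joined to a hydroxyphenyl ring. The arm on C1 holds C4 and C5. C7 is the carbon of the methyl radical. C2-C7 is the one bond that forms. In the product C2 bears the methyl group and its hydrogen. C8 has a double bond to nitrogen. C1 carries the unpaired electron. The ring bonds C2-C1 and C8-C2 drop to single bonds. C4-C5 is drawn double on both sides.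

Now the forecaster's reasoning. The forecaster reasoned that the main cost would be the ring giving up its aromatic character. It argued that the strong new bond would set against that cost. It expected the unpaired electron on C1 to spread through C4 and C5 into the hydroxyphenyl ring. That spread should make the step clearly exothermic and should ease the barrier. The forecaster assumed that polar effects would contribute little. It reasoned that bringing two separate species together would cost much entropy. The forecaster concluded that entropy would be the main origin of the free energy barrier. It inferred an early transition state, with the forming C2-C7 bond expected to remain long.

I commit to those two questions: how high, and how long. Energies come next.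

Barriers start from the separated molecules, in gas-phase free energy (1 atm, 298 K, Grimme's treatment of low modes).

Both geometries and energies rest on OrbMol v2, a neural network potential.

How high, then? The computation shows an 18.1 kcal/mol barrier. The blind forecast of 16.0 kcal/mol for the barrier ended up 2.1 kcal/mol too low. The path began from one initial conformer.

For the step as a whole I note a reaction energy that comes to -12.0 kcal/mol between the separated, relaxed molecules of both sides.

Now the geometry, one picture at a time. I take the three bonds of lowered order together. The reactant has C2-C1 at 1.38 Å at the reactant end of the path, C8-C2 at 1.41 Å at the start of the path and C4-C5 at 1.33 Å at the path's reactant end. The saddle point shows C2-C1 of length 1.40 Å at the transition state, C8-C2 at 1.44 Å in the transition structure and C4-C5 at 1.34 Å in the transition state. The product carries C2-C1 at 1.50 Å at the product end, C8-C2 at 1.52 Å at the product end and C4-C5 at 1.38 Å at the product end of the path.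

One bond remains, the new one. The product holds C2-C7 at 1.54 Å in the path's last minimum. The computed saddle point shows C2-C7 measuring 2.24 Å in the transition state. The forecast of 2.31 Å for C2-C7 came out 0.07 Å too long. The potential approximates ωB97M-V/def2-TZVPD. The energy of the separated reactants was raised by four tenths of a kcal/mol, to agree with DFT on related steps.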